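In `c1c(cccc1S(=O)(=O)n1c(CCCC)n[c:5](c1[C@H]1NC(=O)NC(=C1C(OCC)=O)C)[Cl:6])Cl.[NH:8]1CCCC1>>C(OCC)(C1=C(NC(=O)N[C@@H]1c1n(c(n[c:5]1[NH+:8]1CCCC1)CCCC)S(=O)(c1cc(ccc1)Cl)=O)C)=O.[Cl-:6]`, C5 carries Cl6 and sits in a five-membered ring with two nitrogens. One neighbour of C5 is a ring nitrogen with no substituent. The other is a ring carbon bearing a six-membered ring that contains a urea unit and an ester group. The two remaining atoms of the five-membered ring carry the butyl chain and the sulfonyl group. N8 is the ring nitrogen of the pyrrolidine, with one hydrogen on it; in the product it keeps that hydrogen and carries a positive charge. Two bonds change: C5-N8 forms and C5-Cl6 breaks, and the drawing puts Cl6 on the product side as an anion.

In kind, the step is an attack by a neutral amine on a chlorine-bearing heteroaryl carbon.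

What number should a chemist quote as the barrier for this? How far does it move with the kind of energy, and how far with the place where the count begins?

Take one setting for the first figure: numbers mean gas-phase electronic energy, measured from the isolated molecules, where nothing else is named. Coordinates and energies were taken from a neural network potential named OrbMol v2. The calculation gives the step a barrier of 21.4 kcal/mol above the separated molecules, in electronic energy. The path began from a single initial conformer.

What happens to that figure once vibrations and temperature come in? Free energy (Grimme's treatment of low modes, at 298 K and 1 atm) in place of electronic energy raises the barrier measured from the isolated molecules by 15.3 kcal/mol. The treatment of low modes after Grimme gives each vibration an entropy between that of a harmonic oscillator and that of a free rotor, closer to the rotor the softer the vibration, and leaves zero-point energy and enthalpy harmonic. The climb comes out as a barrier of 36.7 kcal/mol above the separate molecules, in free energy.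

Two partners also offer a second zero, the pair that they form. On that count the step has a barrier of 29.5 kcal/mol above the complex of both partners, in electronic energy. From the complex of the two partners the electronic barrier is 8.1 kcal/mol higher than from the separated molecules. The free-energy counterpart is a barrier of 32.0 kcal/mol above the complex of both partners, in free energy.

And the products? The step has a reaction energy of -14.4 kcal/mol from start to end of the path, the products lying together as an ion pair (counted from the reactants' complex, not from the isolated molecules), in electronic energy. The potential was fitted to ωB97M-V in def2-TZVPD. The energy of the saddle point was lowered by three tenths of a kcal/mol, a correction fitted to DFT on like steps.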